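Right, look at the reaction on the board: `[NH:1]=[CH2:5].CC[C:9](O)([OH:6])[CH2:4]N>>CC[C:9](O)=[O:6].N[CH2:4][CH2:5][NH2:1]`. On the left stand two molecules. In `[NH:1]=[CH2:5]` you have a carbon-nitrogen double bond with nothing else on it: N1 carries one hydrogen and C5 is a methylene end. In `CC[C:9](O)([OH:6])[CH2:4]N` the carbon C9 holds four groups: an ethyl group, two hydroxyl groups and an aminomethyl group, whose methylene carbon is C4. H6 is the hydrogen of the hydroxyl group on O6. On the right, C9 keeps its ethyl group and its other hydroxyl group, and C4 keeps its amino group.

What must change to get from left to right? C4-C9 breaks and C5-C4 forms. H6-O6 breaks and N1-H6 forms. C5-N1 drops to a single bond, and C9-O6 rises to a double bond. So two bonds form and two break. Follow the reacting atoms round and you come back to where you began: at the transition state they form a ring of six atoms, N1, H6, O6, C9, C4 and C5. Now you have the open questions. Where on the path does the transition state lie? How high is it? And do the bonds change together or one after the other?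

Two conventions, and then we walk. What follows is electronic energy at B3LYP-D3(BJ)/def2-SVP in the gas phase wherever nothing else is named, with each barrier counted from the complex of the two partners. Also, the bond orders are of Wiberg's kind, in the IAO basis.

Go straight to the top of the climb. Watch H6 between O6 and N1, and watch C4 between C9 and C5. 41% into the stretch of the path in which the bonds change, the electronic energy at B3LYP-D3(BJ)/def2-SVP in the gas phase stands at 57.1 kcal/mol above the complex of the two partners; C5-C4 is 2.53 Å long (bond order 0.23), N1-H6 is 1.06 Å long (0.74), C4-C9 is 2.15 Å long (0.44), H6-O6 is 1.60 Å long (0.14). Where is that point? The transition state lies at 41% of the stretch of the path in which the bonds change, and judged by how far the bond changes have come, the transition state is central. How high is it? The climb comes out as a 57.1 kcal/mol barrier in electronic energy above the complex of the two partners at B3LYP-D3(BJ)/def2-SVP in the gas phase. Beside it stands a 64.0 kcal/mol barrier in electronic energy above the complex of the two partners at ωB97M-V/def2-TZVP//B3LYP-D3(BJ)/def2-SVP in the gas phase. At this saddle point, how do the two bonds to H6 compare? At the transition state, H6-O6 and N1-H6 are about equally far along. And the two bonds to C4? C4-C9 is further along than C5-C4 at the transition state.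

Now the whole path: together, or one after the other? Along the path the bonds change in one stage. Take the bonds to H6: H6-O6 is half changed at 24% of the stretch of the path in which the bonds change, and N1-H6 is half changed at 25% of that stretch. Then the bonds to C4: C4-C9 is half changed at 39% of that stretch, and C5-C4 is half changed at 60% of that stretch. Which bond trails? Along the path C5-C4 lags behind N1-H6, along the path C5-C4 lags behind C4-C9, and along the path H6-O6 changes before C5-C4.

Walk on along the path. What do C5-C4 and N1-H6 look like further on? 98% into the stretch of the path in which the bonds change, the electronic energy at B3LYP-D3(BJ)/def2-SVP in the gas phase stands at 11.6 kcal/mol above the complex of the two partners; C5-C4 is 1.84 Å long (bond order 0.86), N1-H6 is 1.02 Å long (0.89), C4-C9 is 2.71 Å long (0.01), H6-O6 is 1.92 Å long (0.04). At 98% of that stretch the path is not yet at its end: the energy there lies 42.9 kcal/mol above the minimum at the product end of the path. The calculation gives a -31.3 kcal/mol reaction energy in electronic energy between the minima at the two ends of the path at B3LYP-D3(BJ)/def2-SVP in the gas phase.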